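`[H]/N=C\[N+:9](C)([O-:3])[CH3:1]`

Four groups sit on N9 in the reactant as drawn: two methyl groups, the oxygen O3, and the carbon of an imine group, with one hydrogen on that carbon and one on the imine nitrogen. The step as drawn is `[H]/N=C\[N+:9](C)([O-:3])[CH3:1]>>[H]/N=C\[N:9](C)[O:3][CH3:1]`. A carbon-oxygen bond forms and a carbon-nitrogen bond breaks: this step and the other members of its class, steps that start from one molecule, taken from a public data set and computed anew, share this pattern of bonds. The sorting looks at the changing bonds and at which of them share an atom, at nothing beyond in the molecule; the members hold up to 10 non-hydrogen atoms. N9 bears a formal plus charge and O3, its neighbour, a formal minus charge, so the reactant is an amine oxide with its two charges on adjacent atoms. O3 has N9 as its one bonded partner. One of the two methyl groups carries a label, and its carbon, C1, is the reacting one. Three atoms take part in the bond changes, in the chain C1-N9-O3, with C1 and O3 linked through N9 and with no direct bond between them. Reactant and product have the same atoms, so the two are isomers. C1-N9 breaks and C1-O3 forms. The new bond gives the product a methoxy group on N9: O3 now bears C1 and N9, N9 bears three groups, and neither atom carries a formal charge. In this class one molecule passes through the saddle point; level, geometries and harmonic frequencies: B3LYP-D3(BJ)/def2-SVP, gas phase; both barriers count from the minimum at the reactant end of the path. To the electronic barrier is added the change in zero-point energy, the energy that a molecule's vibrations keep even at absolute zero. This step's barrier is 54.6 kcal/mol in electronic energy and 53.0 kcal/mol with zero-point energy: a correction of -1.6 kcal/mol. Among 137 steps of this class the correction runs from -2.7 kcal/mol to -0.9 kcal/mol in four cases of five, with -2.1 kcal/mol as its median; the step told here lies inside that range. With 2.1 kcal/mol taken off, the electronic barrier met the barrier with zero-point energy within 1.2 kcal/mol in at least four of five counted steps; the same serves for a further step of the class. Applied here the rule yields 52.5 kcal/mol, the calculation 53.0 kcal/mol; that leaves 0.5 kcal/mol, which is inside the margin.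

How often such an estimate holds was counted on some computed cases of the class; for further cases it may hold less often.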